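The bonds to make and to break can all be read off the drawing: `C/[CH:1]=[N+:4](/C)[O-:7].N#CC[N:9]=[CH2:6]>>C[C@H:1]1[N:4](C)[O:7][CH2:6][N:9]1CC#N`. The step drawn here, read from left to right, is a 1,3-dipolar cycloaddition of a nitrone to an imine. Note to self: C1-N9 and O7-C6 are the two bonds that form, while C1-N4 and N9-C6 each drop to a single bond. In the nitrone, the reacting ends are C1 and O7. C1 carries one hydrogen and a methyl group and is double-bonded to N4. N4 holds the formal plus charge and has its own methyl group, and O7, joined to N4, holds the formal minus charge. The imine is neutral: C6 is a methylene end with two hydrogens, double-bonded to N9, and N9 bears the cyanomethyl group. In the product, C1 is bonded to N4, N9, its methyl group and one hydrogen, which makes it a stereocentre, drawn as one configuration. Neither N4 nor O7 carries a formal charge there, and the product is a neutral, saturated five-membered ring running C1, N4, O7, C6, N9, with two nitrogens and one oxygen in it. Every structure stays as optimised in the gas phase; a solvent model changes the energy alone; one level serves throughout, B3LYP-D3(BJ)/def2-SVP, and the energies are electronic; the zero of every barrier is the separated molecules. From the gas phase to a conductor-like polarizable continuum model of acetonitrile this step's barrier goes from 9.2 kcal/mol to 14.1 kcal/mol: the change of medium shifts the barrier by +4.9 kcal/mol. In the class as counted, 63 steps, eight of ten shifts lie from +2.4 kcal/mol to +4.8 kcal/mol, around a median of +3.7 kcal/mol; this step belongs to those counted and lies above that span. For a further step that belongs to this class, the class's rule gives that step's barrier in the conductor-like model of acetonitrile as the one in the gas phase plus 3.7 kcal/mol, plus or minus 1.3 kcal/mol, the span's greatest distance from the median; the margin is as wide as the shift scatters in the class and says nothing of a model's accuracy. Worked through for this step, 9.2 kcal/mol plus 3.7 kcal/mol equals 12.9 kcal/mol; the calculation in the conductor-like model of acetonitrile gives 14.1 kcal/mol; the two lie 1.2 kcal/mol apart, inside the margin; without the 3.7 kcal/mol of the rule the gap is 4.9 kcal/mol; a step past the span's end nearer the median may still be inside the margin, which goes by the longer side. The transition state computed for this step is the exo one.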